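We start with the groups at the reacting atoms, as drawn in `[H]/[N:8]=[C:6](C)/[N:7]=[CH:4]/C.C=[CH:1]C>>C=[C:1](C)[CH:4](C)/[N:7]=[C:6](/C)[NH2:8]`. C4 carries a hydrogen and a methyl group and is doubly bonded to N7. N7 is singly bonded to C6, which carries a methyl group and is doubly bonded to N8, and N8 carries one hydrogen. On the other molecule, C1 carries H1 and a methyl group and is doubly bonded to a methylene end.

Now we compare the two sides. Two bonds form, C4-C1 and N8-H1, and C1-H1 breaks. C6-N8 drops to a single bond, C6-N7 rises to a double bond, and C4-N7 drops to a single bond. So H1 moves from C1 to N8, and C1 ends up on C4.

The calculation locates a saddle point for this change, and there the reacting atoms form a ring of six atoms: C1, C4, N7, C6, N8 and H1. That saddle point and the minima on both sides are optimised at B3LYP-D3(BJ)/def2-SVP, and every other level we use is a single point on those geometries.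

Two questions stand open. How high does this saddle point lie above the separated molecules? And how far does that number differ from one level to the next on the same geometries?

Unless something else is named, an energy here is an electronic energy at B3LYP-D3(BJ)/def2-SVP in the gas phase, and a barrier is counted from the separated molecules. For the structures as optimised, the calculation gives a barrier of 26.7 kcal/mol in electronic energy above the separated molecules at B3LYP-D3(BJ)/def2-SVP in the gas phase.

Now we turn to the first single point. It comes to a barrier of 33.4 kcal/mol in electronic energy above the separated molecules at M06-2X/def2-TZVP//B3LYP-D3(BJ)/def2-SVP in the gas phase. Going from B3LYP-D3(BJ)/def2-SVP to M06-2X/def2-TZVP//B3LYP-D3(BJ)/def2-SVP, in electronic energy in the gas phase, raises the barrier, counted from the separated molecules, by 6.7 kcal/mol.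

The second single point comes to a barrier of 34.2 kcal/mol in electronic energy above the separated molecules at ωB97M-V/def2-TZVP//B3LYP-D3(BJ)/def2-SVP in the gas phase. Going from B3LYP-D3(BJ)/def2-SVP to ωB97M-V/def2-TZVP//B3LYP-D3(BJ)/def2-SVP, in electronic energy in the gas phase, raises the barrier, counted from the separated molecules, by 7.5 kcal/mol.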